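Looking at `O=c1o[cH:4][c:2](C(F)(F)F)[cH:8][cH:3]1.CC(C)(C)[C:7]#[CH:6]>>CC(C)(C)[C:7]1=[CH:6][C@H:3]2C(=O)O[C@@H:4]1[C:2](C(F)(F)F)=[CH:8]2`, we begin with the groups on the reacting atoms. The trifluoromethyl group stands on C2, beside C4, and C4 also carries the ring oxygen. C3 stands beside the carbonyl carbon of the ester group. On the alkyne, C7 carries the tert-butyl group and C6 carries a hydrogen.

As drawn, from left to right, this step is a Diels-Alder reaction of a 2-pyrone with an alkyne.

Two bonds form as drawn, C3-C6 and C4-C7. C2-C4 drops to a single bond, C3-C8 drops to a single bond, and C8-C2 rises to a double bond. C6-C7 is drawn triple in the alkyne and double in the product.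

What should this cost? The forecaster reasoned that the delocalization of the ring would have to be given up on the way to the bicyclic product. It thought that the trifluoromethyl group on C2 would pull electron density out of the diene. The forecaster judged the alkyne only a moderate match for that diene. The forecaster argued that the tert-butyl group on C7 would add a further cost on approaching C4. For the overall energy, the forecaster expected the two new sigma bonds to release energy. It reasoned that the lost delocalization, the bridged bicyclic lactone and the nearness of the tert-butyl group to the trifluoromethyl group would eat into that gain.

Now we need a convention: unless something else is named, an energy here is an electronic energy at ωB97M-V/def2-TZVP on geometries from B3LYP-D3(BJ)/def2-SVP in the gas phase, and a barrier is counted from the separated molecules. On that count the calculation gives a 22.6 kcal/mol barrier in electronic energy above the separated molecules at ωB97M-V/def2-TZVP//B3LYP-D3(BJ)/def2-SVP in the gas phase. Concerning the height of the saddle point, the blind forecast of 27.0 kcal/mol for the barrier in electronic energy above the separated molecules at ωB97M-V/def2-TZVP//B3LYP-D3(BJ)/def2-SVP in the gas phase lies 4.4 kcal/mol over the calculated value.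

We can now climb the ladder of energy kinds. The next rung holds a 23.6 kcal/mol barrier in electronic energy with zero-point energy above the separated molecules at ωB97M-V/def2-TZVP//B3LYP-D3(BJ)/def2-SVP in the gas phase. The enthalpy of activation is the difference in heat content between the saddle point and its starting molecules, with zero-point and thermal energy included alongside the electronic energy. For this quantity we have a 23.0 kcal/mol barrier in enthalpy above the separated molecules at ωB97M-V/def2-TZVP//B3LYP-D3(BJ)/def2-SVP in the gas phase. The following rung carries a 36.8 kcal/mol barrier in free energy (harmonic, 1 atm) above the separated molecules at ωB97M-V/def2-TZVP//B3LYP-D3(BJ)/def2-SVP in the gas phase. The treatment of the low modes gives a 37.3 kcal/mol barrier in free energy (low modes after Grimme, 1 atm) above the separated molecules at ωB97M-V/def2-TZVP//B3LYP-D3(BJ)/def2-SVP in the gas phase. The standard state then gives a 34.9 kcal/mol barrier in free energy (harmonic, 1 M) above the separated molecules at ωB97M-V/def2-TZVP//B3LYP-D3(BJ)/def2-SVP in the gas phase and a 35.4 kcal/mol barrier in free energy (low modes after Grimme, 1 M) above the separated molecules at ωB97M-V/def2-TZVP//B3LYP-D3(BJ)/def2-SVP in the gas phase.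

Where does the count begin? The two partners also form a complex, a minimum at the reactant end of the path. From there the saddle point carries a 27.0 kcal/mol barrier in electronic energy above the complex of the two partners at ωB97M-V/def2-TZVP//B3LYP-D3(BJ)/def2-SVP in the gas phase. The same zero yields a 29.5 kcal/mol barrier in free energy (low modes after Grimme, 1 M) above the complex of the two partners at ωB97M-V/def2-TZVP//B3LYP-D3(BJ)/def2-SVP in the gas phase. Counted from the complex of the two partners the barrier in electronic energy at B3LYP-D3(BJ)/def2-SVP in the gas phase is 6.1 kcal/mol higher than counted from the separated molecules. Keep basis-set superposition in mind: with a double-zeta basis, partners that sit close use each other's basis functions, so the complex and the saddle point both come out a few kcal/mol too low relative to the separated molecules.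

Now we look at where the step leads. The path closes with a reaction energy of -37.0 kcal/mol in electronic energy between the minima at the two ends of the path at ωB97M-V/def2-TZVP//B3LYP-D3(BJ)/def2-SVP in the gas phase. We also note a reaction energy of -34.2 kcal/mol in electronic energy between the minima at the two ends of the path at B3LYP-D3(BJ)/def2-SVP in the gas phase. The step carries a reaction energy of -41.4 kcal/mol in electronic energy between the separate, relaxed molecules of the two sides at ωB97M-V/def2-TZVP//B3LYP-D3(BJ)/def2-SVP in the gas phase. The blind forecast of -20.0 kcal/mol for the reaction energy in electronic energy between the separate, relaxed molecules of the two sides at ωB97M-V/def2-TZVP//B3LYP-D3(BJ)/def2-SVP in the gas phase lies 21.4 kcal/mol over the calculated value.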